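We start with the reactant side as drawn, `O=C1N2C[C@@H:9]2[CH2:3][NH:8]1`. It is a bicycle: a five-membered cyclic urea fused to an aziridine, the two rings sharing one nitrogen and one ring carbon. The carbonyl carbon carries both nitrogens, and one of them still has its hydrogen. On the other side of the arrow stands `[O-]C(=[N+]1C[CH2:9]1)[NH+:8]=[CH-:3]`, where the five-membered ring is open and the aziridine is kept. Reading one drawing against the other, C3-C9 breaks, C3-H3 breaks and C9-H3 forms. The hydrogen passes from one carbon to its neighbour while the bond between these two carbons opens.

The IAO charges on the named atoms, at B3LYP-D3(BJ)/def2-SVP, in e, each at the reactant end of the path, at the transition state and at the product end: N8 -0.36, -0.32, -0.21; C3 -0.14, -0.29, -0.27; H3 0.13, 0.17, 0.14; C9 -0.03, -0.10, -0.15.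

C3 is the methylene carbon of the five-membered ring, sitting between the urea nitrogen N8 and the aziridine carbon C9; in the product drawing it is the terminal carbon with the formal negative charge. In the calculation, on the way to the transition state C3 has become more negative by 0.15 e: the largest such shift among the named atoms. The product as drawn carries four formal charges, on the oxygen, on the aziridine nitrogen, on N8 and on C3, while the reactant as drawn carries none. For the four named atoms of that skeleton, taken together, the named atoms bear more charge, whatever its sign, at the transition state than at either end of the path. With H3 held between C3 and C9, by the transition state about half of the shift in charge on the named atoms has taken place.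

Bond by bond, the Wiberg order (IAO basis, at B3LYP-D3(BJ)/def2-SVP) at these three places: C9-H3 0.00, 0.40, 0.95; C3-H3 0.94, 0.53, 0.00; C3-C9 0.99, 0.44, 0.00; N8-C3 1.01, 1.27, 1.63.

C3, H3 and C9 make up a three-membered ring at the transition state, and the bond N8-C3 lies outside that ring. N8-C3 is drawn single in the urea ring and rises to a double bond in the open product; in the drawings the carbonyl C=O also drops to a single bond, and the bond from the carbonyl carbon to the aziridine nitrogen becomes double. For the three bonds around the migrating hydrogen H3, the computed orders show that at the transition state the bonds that form or break have gone through about the same share of their change in bond order: 42% to 56%.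

For this step, in which the urea ring opens and H3 ends on the aziridine carbon, we have a 99.9 kcal/mol barrier in electronic energy above the minimum at the reactant end of the path at ωB97M-V/def2-TZVP//B3LYP-D3(BJ)/def2-SVP in the gas phase.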